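Here is the step, and I read it once: `c1(Cn2c3c(nc2)c(nc(n3)N)Cl)n[c:6]([Cl:8])c(C)c(c1C)OC.c1ccc[c:7]([O-:9])c1>>n1c(Cl)c2c(n(Cc3n[c:6](c(C)c(OC)c3C)[O:9][c:7]3ccccc3)cn2)nc1N.[Cl-:8]`. As drawn, the step is an attack of an anion on an aromatic carbon that carries a halogen.

The forecaster thought the ring nitrogen next to C6 was the only real activator. It reasoned that the two methyl groups and the methoxy group would make this ring less electrophilic than a plain chloropyridine. The forecaster judged the phenoxide to be a stabilized anion and not a strong nucleophile. It reasoned that the purinylmethyl group would help only slightly. The anion was expected to bind firmly to the amino hydrogens or to other polarized hydrogens on the purine side. The forecaster reasoned that giving up this binding would raise the barrier further.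

The lengths came from the same reading. The forecaster reasoned that a poorly activated ring and a stabilized nucleophile would give a fairly advanced transition state. It expected C6-O9 to be nearly formed there. The forecaster pictured a concerted step, so C6-Cl8 should be stretched, with chloride departure underway.

Those are the expectations. Now I go to the calculation.

Both energies and geometries are those of OrbMol v2 (a neural network potential). Values are gas-phase electronic energy, counted from the two partners' complex, unless said otherwise.

I want the height of the step. I write down a barrier of 16.8 kcal/mol. The blind forecast of 24.0 kcal/mol for the barrier turned out 7.2 kcal/mol too high. The path began from one starting conformer.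

I commit to that and look at the whole step. For it I note a reaction energy that comes to -29.7 kcal/mol between the two end minima, the products lying together as one complex.

Two drawn bonds remain to be checked: C6-O9 forms and C6-Cl8 breaks. I take the new bond now. The computation yields a C6-O9 length of 1.37 Å at the path's end. Next comes a C6-O9 distance of 1.76 Å in the transition structure. The forecast of 1.87 Å for C6-O9 came out 0.11 Å too long.

I need one definition before going on. GFN2-xTB gave the Wiberg bond orders and the charges.

The new bond shows a C6-O9 bond order of 0.51 in the transition state. The oxygen's other bond shows a C7-O9 bond order of 1.17.

What about the two partners? The phenoxide has given up charge at the transition state, and the substrate has taken up charge at the saddle point.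

One bond is left, the one to the chlorine. I note a C6-Cl8 bond order of 0.86 at the saddle point. For its length I have C6-Cl8 of length 1.75 Å in the path's first minimum, then a C6-Cl8 distance of 1.82 Å in the transition state. The forecast of 2.15 Å for C6-Cl8 was 0.33 Å too long. The potential imitates ωB97M-V with def2-TZVPD. To match DFT on similar steps, the energy of the saddle point was lowered by three tenths of a kcal/mol.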